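Question: by which path does the step `Clc1ccccc1[SiH2:1][CH2:3][C:4]#[N:8]>>Clc1ccccc1[SiH2:1][N:8]=[C:4]=[CH2:3]` run, how high is its barrier, and where does its transition state lie?

Si1 carries two hydrogens and a benzene ring with a chlorine ortho to silicon. C3 is a methylene group between Si1 and C4, the carbon of the cyano group, and N8 is the terminal nitrogen of that group. On the right of the arrow Si1 sits on N8, and C4 is double-bonded to both C3 and N8. As drawn, Si1-N8 forms and Si1-C3 breaks, while C3-C4 rises to a double bond and C4-N8 goes from triple to double. The step drawn here, read from left to right, is a 1,3 shift of silicon from carbon to nitrogen in alpha-silyl nitriles.

From these structures the forecaster pictured a cyclic arrangement with silicon bridging C3 and N8. The forecaster reasoned that silicon would tolerate the extra coordination. It reasoned that the ortho chlorine on the aryl ring should make silicon more electrophilic and lower the barrier. It argued that the angles at silicon and at the migrating terminus would cost energy. The forecaster concluded that the barrier should come from these two opposing effects. The forecaster expected Si1-C3 and Si1-N8 to change in concert because bonding would spread over the whole bridged arrangement. It reasoned that the product would not be strongly stabilised against the reactant, so the transition state should sit central on the path. It expected no intermediate and a single continuous motion through one transition state.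

For the numbers, the level is B3LYP-D3(BJ)/def2-SVP in the gas phase, the energies are given in electronic energy and a barrier is counted from the minimum at the reactant end of the path, unless something else is named. By bond order is meant the Wiberg bond order in the IAO basis, by charge the IAO charge.

The atom to watch is Si1, with its distances to C3 and N8. 2% into the stretch of the path in which the bonds change, the electronic energy at B3LYP-D3(BJ)/def2-SVP in the gas phase stands at 19.1 kcal/mol above the minimum at the reactant end of the path; Si1-N8 is 2.86 Å long (bond order 0.04), Si1-C3 is 1.95 Å long (0.76).

Where does the transition state lie? 41% of the stretch of the path in which the bonds change lies before the transition state. The blind forecast that the transition state would be central holds: the two forming and breaking bonds have made 48% of their change in bond order at the transition state, on average: by that measure (under 40% early, over 60% late) it is central; where it lies on the way, in per cent of the stretch, is another measure. At the transition state, Si1-C3 is further along than Si1-N8.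

The step carries a barrier that comes to 54.4 kcal/mol above the minimum at the reactant end of the path, in electronic energy at ωB97M-V/def2-TZVP//B3LYP-D3(BJ)/def2-SVP in the gas phase. Beside it stands a barrier that comes to 57.2 kcal/mol above the minimum at the reactant end of the path, in electronic energy at B3LYP-D3(BJ)/def2-SVP in the gas phase. The blind forecast of 31.0 kcal/mol for the barrier in electronic energy above the minimum at the reactant end of the path at B3LYP-D3(BJ)/def2-SVP in the gas phase lies 26.2 kcal/mol under the calculated value.

As to the sequence of Si1-C3 and Si1-N8, the blind forecast that the two bonds would change together along the path is one that the numbers lean against: they put Si1-C3 ahead, though not by enough on every measure for a firm call. Si1-C3 has made half of its change by 32% of the stretch of the path in which the bonds change, and Si1-N8 has made half of its change by 53% of that stretch. The blind forecast that the path would run in one stage holds: along the path the bonds change in one stage.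

Now Si1 again, with N8 and C3. 98% into the stretch of the path in which the bonds change, the electronic energy at B3LYP-D3(BJ)/def2-SVP in the gas phase stands at 16.6 kcal/mol above the minimum at the reactant end of the path; Si1-N8 is 1.80 Å long (bond order 0.74), Si1-C3 is 3.32 Å long (0.04). The path goes on beyond the point at 98% of that stretch: the energy there is still 9.0 kcal/mol above the minimum at the product end of the path. The calculation gives a 7.6 kcal/mol reaction energy between the minima at the two ends of the path, in electronic energy at B3LYP-D3(BJ)/def2-SVP in the gas phase.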